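Before trusting any barrier, look at what is drawn. In `C[CH:8](C[C:9](N)=[O:3])[NH2:7]` the carbon C8 carries a methyl group, the hydrogen H8 and the amine nitrogen N7, which holds H7. A methylene group links C8 to the amide carbon C9, and C9 bears an amino group and the carbonyl oxygen O3. The product is `[H]/[N:7]=[C:8](\C)C[CH:9](N)[OH:3]`.

What has to change to get from one to the other? C8-H8 breaks and C9-H8 forms: H8 passes from carbon to carbon. N7-H7 breaks and O3-H7 forms: H7 passes from nitrogen to oxygen. C8-N7 rises to a double bond, and C9-O3 drops to a single bond. The amine end turns into an imine, and the amide carbon ends with a hydroxyl group, an amino group and H8 on it. At the saddle point the reacting atoms form a ring of six atoms. The saddle point and the minima on both sides were optimised at B3LYP-D3(BJ)/def2-SVP; every other level enters as a single point on those geometries.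

Two hydrogens move and two heavy-atom bonds are redrawn in the same step. How high is the barrier for that? And how far does the answer depend on the level that is asked? A number means nothing until its convention is fixed: what follows is electronic energy at B3LYP-D3(BJ)/def2-SVP in the gas phase wherever nothing else is named, with each barrier counted from the minimum at the reactant end of the path.

With the convention fixed, the geometry's own level and the three others can be asked in turn: on the geometries optimised at B3LYP-D3(BJ)/def2-SVP, the saddle point's and those of the minima on both sides, the barrier in electronic energy above the minimum at the reactant end of the path in the gas phase comes to 68.5 kcal/mol at B3LYP-D3(BJ)/def2-SVP, 69.5 kcal/mol at B3LYP/def2-SVP, 74.1 kcal/mol at M06-2X/def2-TZVP and 72.8 kcal/mol at ωB97M-V/def2-TZVP.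

What does the step cost between its end points? The geometry's own level yields a reaction energy of 23.6 kcal/mol in electronic energy between the minima at the two ends of the path at B3LYP-D3(BJ)/def2-SVP in the gas phase. With the dispersion term left off, the single points give a reaction energy of 23.6 kcal/mol in electronic energy between the minima at the two ends of the path at B3LYP/def2-SVP//B3LYP-D3(BJ)/def2-SVP in the gas phase. The third level has a reaction energy of 21.6 kcal/mol in electronic energy between the minima at the two ends of the path at M06-2X/def2-TZVP//B3LYP-D3(BJ)/def2-SVP in the gas phase. The fourth level returns a reaction energy of 22.3 kcal/mol in electronic energy between the minima at the two ends of the path at ωB97M-V/def2-TZVP//B3LYP-D3(BJ)/def2-SVP in the gas phase.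

What remains to be known is the distance of each barrier from the one at the geometry's own level. For the one, going from B3LYP-D3(BJ)/def2-SVP to M06-2X/def2-TZVP//B3LYP-D3(BJ)/def2-SVP, in electronic energy in the gas phase, raises the barrier, counted from the minimum at the reactant end of the path, by 5.6 kcal/mol. For the other, going from B3LYP-D3(BJ)/def2-SVP to ωB97M-V/def2-TZVP//B3LYP-D3(BJ)/def2-SVP, in electronic energy in the gas phase, raises the barrier, counted from the minimum at the reactant end of the path, by 4.3 kcal/mol.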